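What did the forecaster have to go on? It saw the open chain `NC(=O)C[C:3]([N:4]=[CH2:5])=[CH2:8]`, the closed product `NC(=O)C[C-:3]1[N+:4](=[CH2:5])[CH2:8]1`, the bonds that change, and the question; it saw no number of the calculation. From the drawing alone anyone can read this: C8 is the terminal methylene carbon on C3, N4 sits on the same C3, and N4 carries the methylene C5. C8-N4 forms, so a ring of three atoms closes, made of C3, N4 and C8. As drawn, the product has a positive formal charge on N4 and a negative one on C3, and a methylene group stands between C3 and the amide.

How would one get from there to a transition state? The forecaster reasoned that the product pays both for a small ring and for separated charges. It thought that nothing outside the molecule would steady those charges. The forecaster argued that the methylene link would cut the negative carbon off from the amide carbonyl. The step was therefore expected to cost a great deal of energy, and the transition state was expected to lie close to the product. For the new bond the forecaster pictured a contact shrinking from the distance across C3 toward an ordinary single bond, and it guessed a value toward the closed end of that range. For the barrier the forecaster expected a value above that of ordinary pericyclic steps, and it thought that the cost of the product would supply the larger part.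

What has to be known first is the geometry. The calculation gives C8-N4 at 1.73 Å at the transition state, against C8-N4 at 1.46 Å at the product end of the path. The saddle point carries a single imaginary frequency of 688i cm-1, and along the path the bonds change in one stage.

How far has the bonding gone there? A convention is needed: the charges are IAO charges and the bond orders are of Wiberg's kind, in the IAO basis, at B3LYP-D3(BJ)/def2-SVP. The calculation then gives C8-N4 with a bond order of 0.64 at the transition state, and C8-N4 has made 68% of its change in bond order. Beside it stand C3-C8 with a bond order of 1.22 and C5-N4 with a bond order of 1.59.

Where does the charge sit? At the start the calculation finds C8 with a charge of -0.33 e at the reactant end of the path and N4 with a charge of -0.24 e. At the saddle point it finds C8 with a charge of -0.15 e at the transition state and N4 with a charge of -0.04 e.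

Now the energies, and again a convention: unless something else is named, an energy here is an electronic energy at ωB97M-V/def2-TZVP on geometries from B3LYP-D3(BJ)/def2-SVP in the gas phase, and a barrier is counted from the minimum at the reactant end of the path. For the product the calculation gives a reaction energy of 57.6 kcal/mol in electronic energy between the minima at the two ends of the path at ωB97M-V/def2-TZVP//B3LYP-D3(BJ)/def2-SVP in the gas phase. For the climb it gives a barrier of 68.7 kcal/mol in electronic energy above the minimum at the reactant end of the path at ωB97M-V/def2-TZVP//B3LYP-D3(BJ)/def2-SVP in the gas phase.

What became of each guess? On the place of the saddle point along the path: the blind forecast that the transition state would be late holds: this is a late transition state. On the new bond: the blind forecast of 1.85 Å for C8-N4 at the transition state came out 0.12 Å too long, which counts as a hit. On the height: the blind forecast of 48.0 kcal/mol for the barrier in electronic energy above the minimum at the reactant end of the path at ωB97M-V/def2-TZVP//B3LYP-D3(BJ)/def2-SVP in the gas phase came out 20.7 kcal/mol too low.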